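Five reacting atoms make up the ring at the saddle point of this step, and the reaction runs as drawn: `C/[C:2](C1CC1)=[S+:1]\[O-:4].C[C:6]#[C:5]Br>>C[C@@:2]1(C2CC2)[S:1][O:4][C:5](Br)=[C:6]1C`. They are C2, S1 and O4 of one partner and C5 and C6 of the other. In `C/[C:2](=[S+:1]\[O-:4])C1CC1`, C2 is a carbon carrying a methyl group and a cyclopropyl group, double-bonded to S1. S1 bears a formal positive charge, and O4, singly bonded to S1, bears a formal negative charge. The partner `C[C:6]#[C:5]Br` is an alkyne: C5 carries the bromine, C6 carries a methyl group, and a triple bond joins C5 and C6. The three atoms C2, S1 and O4 form a chain, and its two ends, C2 and O4, are the atoms that meet the alkyne. The drawing fixes the orientation: O4 goes to the carbon bearing the bromine, and C2 goes to the carbon bearing the methyl group. Two bonds form, C2-C6 and O4-C5. Along the rest of the ring, C2-S1 drops to a single bond and C6-C5 drops to a double bond, while S1-O4 is drawn as a single bond on both sides. The product `C[C:6]1=[C:5](Br)[O:4][S:1][C@@:2]1(C)C1CC1` carries no formal charge on S1 or O4. Its C2 has four different neighbours, namely the methyl group, the cyclopropyl group, S1 and C6, and it is drawn as one stereocentre. No bond of the cyclopropyl group stands among those that change, and the carbon-bromine bond stays in place on C5.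

No structure was relaxed in a solvent: each number there rests on single points at the gas-phase geometries and is set against the gas phase; energies are electronic, at B3LYP-D3(BJ)/def2-SVP, the barrier counted from the complex of the two partners; 0.5 kcal/mol or less counts as about the same. For this step, the calculation arrives at a barrier of 22.2 kcal/mol in the gas phase. For acetonitrile, the conductor-like model raises the barrier by 1.4 kcal/mol; SMD raises it by 0.8 kcal/mol. For toluene, the conductor-like model raises the barrier by 0.8 kcal/mol; SMD raises it by 0.5 kcal/mol: the second counts as about the same as in the gas phase. Of the two solvents in the conductor-like model, acetonitrile gives the higher barrier, by 0.6 kcal/mol. The methyl group on C6 likewise stays in place across the step. Charges are IAO charges. The labelled atoms are, as drawn, C2, S1 and O4 of the first structure and C5 and C6 of the alkyne; at them C2-C6 and O4-C5 form, C2-S1 drops to a single bond and C6-C5 drops to a double bond, and S1-O4 is drawn single on both sides. At the transition state the labelled atoms bear 0.45 e less charge, signs aside, than at the reactant end of the path. Take 100 steps computed alike whose labelled atoms bear over 0.10 e less charge, signs aside, at the transition state: acetonitrile in the conductor-like model lowers the barrier in 30 of them, leaves it about the same in 35 and raises it in 35; this step is among the 35 with the higher barrier; in SMD acetonitrile raises this step's barrier. Oxidised sulfur needs a larger basis than def2-SVP. With the geometries unchanged, a better level, ωB97M-V/def2-TZVP, gives this step a gas-phase barrier of 30.1 kcal/mol.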